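Question: how high is the barrier for the addition of `CC#[N+][O-]` to `C=C(OC(C)=O)C(=O)OC`, and what does that number depend on?

Start from the drawn structures. In `C[C:4]#[N+:3][O-:2]` the carbon C4 carries a methyl group and is joined to N3, which bears a formal positive charge next to the negatively charged O2. In `COC(=O)[C:7](OC(C)=O)=[CH2:1]` the atom C1 is an unsubstituted methylene end, while C7 carries both a methyl ester group and an acetoxy group. C4-C1 forms and O2-C7 forms, so a ring of five atoms closes. C1-C7 drops to a single bond, and C4-N3 drops from a triple to a double bond. The product is `COC(=O)[C@@]1(OC(C)=O)CC(C)=NO1`.

The forecaster reasoned that additions of this kind to simple alkenes should have low gas-phase barriers. It thought that the two oxygen-bearing substituents on C7 would make ring closure there costlier, so it expected a value somewhat above the simplest cases. For the reaction energy the forecaster argued that two pi bonds would be traded for two sigma bonds in an unstrained ring. It judged that the lost conjugation of alkene and ester would cost little, so a strongly negative value was expected.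

Now the convention: the level is ωB97M-V/def2-TZVP//B3LYP-D3(BJ)/def2-SVP in the gas phase and the energies are given in electronic energy, unless something else is named; a barrier is counted from the separated molecules. The saddle point lies at a barrier in electronic energy above the separated molecules at ωB97M-V/def2-TZVP//B3LYP-D3(BJ)/def2-SVP in the gas phase that comes to 10.9 kcal/mol. On this quantity, the blind forecast of 11.0 kcal/mol for the barrier in electronic energy above the separated molecules at ωB97M-V/def2-TZVP//B3LYP-D3(BJ)/def2-SVP in the gas phase was 0.1 kcal/mol too high, which counts as a hit. Across the whole step the calculation finds a reaction energy of -52.1 kcal/mol in electronic energy between the separate, relaxed molecules of the two sides at ωB97M-V/def2-TZVP//B3LYP-D3(BJ)/def2-SVP in the gas phase. The blind forecast of -40.0 kcal/mol for the reaction energy in electronic energy between the separate, relaxed molecules of the two sides at ωB97M-V/def2-TZVP//B3LYP-D3(BJ)/def2-SVP in the gas phase was 12.1 kcal/mol too high.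

Next, the kind of energy is varied. With vibrations at their lowest level included, going from electronic energy to electronic energy with zero-point energy at B3LYP-D3(BJ)/def2-SVP in the gas phase moves the barrier, counted from the separated molecules, by 0.8 kcal/mol, which counts as about the same. One step on, going from electronic energy to enthalpy at B3LYP-D3(BJ)/def2-SVP in the gas phase moves the barrier, counted from the separated molecules, by 0.3 kcal/mol, which counts as about the same. The free energy of activation is the free-energy difference between the transition state and the chosen starting point, the quantity that enters the rate constant. Here going from electronic energy to free energy (harmonic, 1 atm) at B3LYP-D3(BJ)/def2-SVP in the gas phase raises the barrier, counted from the separated molecules, by 12.6 kcal/mol. Treating the soft vibrations separately leads to a barrier in free energy (low modes after Grimme, 1 atm) above the separated molecules at ωB97M-V/def2-TZVP//B3LYP-D3(BJ)/def2-SVP in the gas phase that comes to 24.1 kcal/mol. Changing the standard state as well leaves a barrier in free energy (low modes after Grimme, 1 M) above the separated molecules at ωB97M-V/def2-TZVP//B3LYP-D3(BJ)/def2-SVP in the gas phase that comes to 22.2 kcal/mol.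

Finally, the starting point of the count. The two partners can form a complex ahead of the saddle point, and from there one obtains a barrier in electronic energy above the complex of the two partners at ωB97M-V/def2-TZVP//B3LYP-D3(BJ)/def2-SVP in the gas phase that comes to 18.9 kcal/mol. The same choice of zero gives a barrier in free energy (low modes after Grimme, 1 atm) above the complex of the two partners at ωB97M-V/def2-TZVP//B3LYP-D3(BJ)/def2-SVP in the gas phase that comes to 19.7 kcal/mol.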